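What has to be made, and what has to go? The reaction as drawn is `COC(=O)[c:3]1oc(=O)[cH:6][cH:5][cH:1]1.OC[C:8]#[CH:7]>>COC(=O)[C@@:3]12OC(=O)[C@@H:6]([CH:5]=[CH:1]1)[CH:7]=[C:8]2CO`. Two new bonds have to form, C6-C7 and C3-C8, and both join the alkyne carbons to the ring of the pyrone. C3 carries the ester group and C8 carries the hydroxymethyl group, so C3-C8 links two substituted carbons, while C6-C7 links two carbons that each keep a hydrogen. No bond is drawn as breaking outright: the ring oxygen and the carbonyl carbon beside it stay in place, and in the product they bridge C3 and C6. Among the changes in the remaining bonds, C5-C1 rises to a double bond, C6-C5 drops to a single bond, C1-C3 drops to a single bond, and the C7-C8 triple bond ends as a double bond.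

The step drawn here, read from left to right, is a Diels-Alder reaction of a 2-pyrone with an alkyne.

How high is the barrier of this step? The question sounds simple, yet one saddle point can be quoted as several numbers, all correct. Which kind of energy is meant, from which zero is it counted, and with which method and in which medium? What follows is electronic energy at ωB97M-V/def2-TZVP on geometries from B3LYP-D3(BJ)/def2-SVP in the gas phase wherever nothing else is named, with each barrier counted from the separated molecules. On that convention the calculation places the step behind a 19.6 kcal/mol barrier in electronic energy above the separated molecules at ωB97M-V/def2-TZVP//B3LYP-D3(BJ)/def2-SVP in the gas phase.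

Is that number tied to the method used for the energy? Keep the structures, change the method, and the question can be put directly. In the calculation, the barrier in electronic energy above the separated molecules in the gas phase, always with the saddle point and the minima on both sides as optimised at B3LYP-D3(BJ)/def2-SVP, comes to 13.6 kcal/mol at B3LYP-D3(BJ)/def2-SVP, 24.1 kcal/mol at B3LYP/6-31G(d), 22.5 kcal/mol at ωB97X-D/def2-TZVP and 19.6 kcal/mol at ωB97M-V/def2-TZVP. What does each move away from the method of the geometry amount to? Taking the smaller basis set's figure, in electronic energy in the gas phase, the change from B3LYP-D3(BJ)/def2-SVP to B3LYP/6-31G(d)//B3LYP-D3(BJ)/def2-SVP raises the barrier, counted from the separated molecules, by 10.5 kcal/mol (this shift includes the effect of dropping the dispersion correction). And for the other comparison on record, in electronic energy in the gas phase, the change from B3LYP-D3(BJ)/def2-SVP to ωB97X-D/def2-TZVP//B3LYP-D3(BJ)/def2-SVP raises the barrier, counted from the separated molecules, by 8.9 kcal/mol.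

Where does the step lead? The path has a reaction energy in electronic energy between the minima at the two ends of the path at B3LYP-D3(BJ)/def2-SVP in the gas phase that comes to -24.8 kcal/mol. The path also has a reaction energy in electronic energy between the minima at the two ends of the path at ωB97M-V/def2-TZVP//B3LYP-D3(BJ)/def2-SVP in the gas phase that comes to -31.0 kcal/mol.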